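Question: how do `O=[C:3]=[CH:8]Cl` and `CC(C)OC[CH:9]=[O:4]` combine to give `CC(C)OC[C@H]1OC(=O)[C@@H]1Cl`, how high is the barrier, and where along the path does the transition state lie?

In the ketene, C8 carries a chlorine atom and a hydrogen atom and is double-bonded to C3, and the only other partner of C3 is the terminal oxygen, also bound by a double bond. In the aldehyde, C9 carries a hydrogen atom and is double-bonded to O4. Next to C9 stands a methylene group, and that group bears an isopropyl group through an ether oxygen. The product holds a four-membered ring. Two bonds form, C8-C9 and C3-O4. C8-C3 drops to a single bond, and so does C9-O4.

The forecaster reasoned that C3, set between two cumulated double bonds, would be strongly electrophilic. The chlorine on C8 was thought to make the whole ketene a better acceptor. The forecaster expected the lone pair of O4 to reach toward C3 as the opening event. Only then should C8 swing over to close on C9, so that C3-O4 would change before C8-C9. The forecaster concluded that the path would run in two stages. The forecaster reasoned that at the saddle point C3-O4 would be shortened and the ring would still be open, and it judged the transition state to be central. The forecaster thought the orbital alignment would be awkward and the ketene would have to bend, and it expected the polar pairing of the partners to lower the cost only somewhat.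

Now the calculation, for which what follows is electronic energy at B3LYP-D3(BJ)/def2-SVP in the gas phase wherever nothing else is named, with each barrier counted from the complex of the two partners. The bond orders are of Wiberg's kind, in the IAO basis.

Along the path the atoms to watch are C8 and C9 on one side and C3 and O4 on the other, and at 26% of the stretch of the path in which the bonds change the electronic energy at B3LYP-D3(BJ)/def2-SVP in the gas phase is 18.6 kcal/mol above the complex of the two partners, with C8-C9 at 2.41 Å (bond order 0.18), C3-O4 at 1.87 Å (0.34).

How high is the saddle point? The calculation gives a barrier in electronic energy above the complex of the two partners at B3LYP-D3(BJ)/def2-SVP in the gas phase that comes to 19.3 kcal/mol. Beside it stands a barrier in electronic energy above the complex of the two partners at ωB97M-V/def2-TZVP//B3LYP-D3(BJ)/def2-SVP in the gas phase that comes to 21.0 kcal/mol. As to the height of the climb, the blind forecast of 28.0 kcal/mol for the barrier in electronic energy above the complex of the two partners at B3LYP-D3(BJ)/def2-SVP in the gas phase was 8.7 kcal/mol too high.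

Where does the saddle point lie? The transition state comes at 31% of the stretch of the path in which the bonds change. The blind forecast that the transition state would be central does not hold: judged by how far the bond changes have come, the transition state is early.

The shape of the path comes next: the forecast that the path would run in two stages does not hold: the path has a single stage.

Do the two new bonds change together or one after the other? For the carbon-carbon bond, C8-C9 is half changed at 43% of the stretch of the path in which the bonds change. For the carbon-oxygen bond, C3-O4 is half changed at 35% of that stretch. The blind forecast that C3-O4 would change before C8-C9 along the path has the numbers leaning for it: they put C3-O4 ahead, though not by enough on every measure for a firm call.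

Then, at the product end, the same two pairs of atoms come into view again, and at 99% of the stretch of the path in which the bonds change the electronic energy at B3LYP-D3(BJ)/def2-SVP in the gas phase is 16.6 kcal/mol below the complex of the two partners, with C8-C9 at 1.60 Å (bond order 0.93), C3-O4 at 1.38 Å (0.98).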